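`CC[C:1]#[N+:4][O-:5].C[C:7]#[C:6]Br>>CC[c:1]1[n:4][o:5][c:7](C)[c:6]1Br`

`Clc1ccccc1[C:1]#[N+:4][O-:5].C[C:7]#[C:6]Br>>C[c:7]1[o:5][n:4][c:1](-c2ccccc2Cl)[c:6]1Br`

The two reactions drawn here belong to one class: read from left to right, each is a 1,3-dipolar cycloaddition of a nitrile oxide to an alkyne.

The ethyl member and the 2-chlorophenyl member share the same alkyne, a propyne with a bromine atom at one end: C7 bears the methyl group, C6 bears the bromine, and a triple bond joins them. They also share the reacting core of the other partner, a nitrile oxide in which C1 is triply bonded to N4 and N4 is singly bonded to O5; N4 carries the positive formal charge and O5 the negative one. In both reactions two new bonds form: C1-C6 joins the carbon of the nitrile oxide to the bromine-bearing alkyne carbon, and O5-C7 joins its oxygen to the methyl-bearing alkyne carbon. No bond breaks as drawn; the pairs C1 and N4, N4 and O5, and C6 and C7 stay joined as ring bonds. The one group that is changed sits on C1, an atom that gains a bond: an ethyl group in the ethyl member, and in the 2-chlorophenyl member a 2-chlorophenyl group, whose chlorine stands on the ring carbon next to the one attached to C1. Each product is a neutral five-membered isoxazole ring running C1, N4, O5, C7, C6, with the bromine on C6, the methyl group on C7 and the changed group on C1.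

Each structure is the one optimised at B3LYP-D3(BJ)/def2-SVP, whatever the level of its energy; both members' barriers are counted from the separated molecules; no lower barrier is named where the two lie within 1.0 kcal/mol; the numbers compared are electronic energies in the gas phase.

The ethyl member's barrier stands at 17.4 kcal/mol and the 2-chlorophenyl member's at 19.9 kcal/mol at B3LYP/def2-SVP: the ethyl member has the lower barrier, by 2.5 kcal/mol.

For the ethyl member the barrier at B3LYP-D3(BJ)/def2-SVP is 10.5 kcal/mol, for the 2-chlorophenyl member it is 11.2 kcal/mol: the two lie 0.7 kcal/mol apart, too close to call.

The barriers move by -6.9 kcal/mol for the ethyl member and by -8.7 kcal/mol for the 2-chlorophenyl member between B3LYP/def2-SVP and B3LYP-D3(BJ)/def2-SVP: the gap (the 2-chlorophenyl member's barrier less the ethyl member's) goes from +2.5 kcal/mol to +0.7 kcal/mol and so moves by 1.8 kcal/mol.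

Among 244 counted pairs that 171 reactions of the class form, a barrier's move has a median size of 6.4 kcal/mol, a gap's move one of 0.4 kcal/mol, and eight of ten gaps move by no more than 1.0 kcal/mol; of the 134 pairs with a called gap at B3LYP/def2-SVP the order is the same at B3LYP-D3(BJ)/def2-SVP for 115, the other way round for none and too close to call for 19; the class's count takes in this pair too.

For a further pair of this class, the gap at B3LYP-D3(BJ)/def2-SVP is estimated as the gap at B3LYP/def2-SVP, plus or minus 1.0 kcal/mol in eight cases of ten; against a gap's 0.4 kcal/mol, a barrier's own median move is 6.4 kcal/mol: twice as much or more; how true either level is lies outside these numbers.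

For this pair the gap's move is 1.8 kcal/mol: beyond the 1.0 kcal/mol that covers eight cases of ten; the order of the two is called at B3LYP/def2-SVP and too close to call at B3LYP-D3(BJ)/def2-SVP.

How often such an estimate holds was counted on some computed cases of the class; for further cases it may hold less often.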